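The forecaster saw the structures, the bonds that change, the level and the medium. It saw no number of the calculation. I start from the same place, with the drawing.

Here is the step: `C[C@H:3](C[C:9]#[CH:8])[OH:5]>>C[C@@H:3]1C/[C:9]1=[CH:8]/[OH:5]`.

I read the left side. C3 carries a methyl group, the hydroxyl oxygen O5 and a methylene group. That methylene leads to C9, the inner carbon of the alkyne, and C8 is the terminal alkyne carbon. Now the right side. C3, the methylene carbon and C9 close a ring of three atoms. C9 carries an exocyclic double bond to C8, and C8 now carries O5. I list the changes and commit to them. C3-C9 forms. O5-C8 forms. C3-O5 breaks. C9-C8 goes from triple as drawn to double as drawn. The reacting atoms C3, C9, C8 and O5 form a ring of four atoms at the transition state.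

Now I retell the forecaster's reasoning. The forecaster reasoned that nothing in the molecule would help this step along. It thought that a neutral hydroxyl group would be costly to break away from C3. The forecaster judged that the unpolarised alkyne would give no strong push to the new carbon-carbon bond. The forecaster expected the step to be uphill because a three-membered ring and an enol would replace a homopropargylic alcohol. It concluded that the transition state should therefore be late. It guessed the barrier from the cost of that cleavage and of the three-membered ring building up. The forecaster pictured the two carbon-oxygen distances at the transition state as comparable, with the breaking one slightly longer.

Now the calculation, and the height of the climb first. Unless something else is named, an energy here is an electronic energy at ωB97M-V/def2-TZVP on geometries from B3LYP-D3(BJ)/def2-SVP in the gas phase, and a barrier is counted from the minimum at the reactant end of the path. On the geometries optimised at B3LYP-D3(BJ)/def2-SVP, the saddle point's and those of the minima on both sides, the barrier in electronic energy above the minimum at the reactant end of the path in the gas phase comes to 71.2 kcal/mol at B3LYP-D3(BJ)/def2-SVP, 79.5 kcal/mol at M06-2X/def2-TZVP and 75.5 kcal/mol at ωB97M-V/def2-TZVP. The blind forecast of 72.0 kcal/mol for the barrier in electronic energy above the minimum at the reactant end of the path at ωB97M-V/def2-TZVP//B3LYP-D3(BJ)/def2-SVP in the gas phase came out 3.5 kcal/mol too low.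

I note the other end of the path as well. Next comes a reaction energy of 3.3 kcal/mol in electronic energy between the minima at the two ends of the path at ωB97M-V/def2-TZVP//B3LYP-D3(BJ)/def2-SVP in the gas phase.

Then the saddle point itself. It has a single imaginary frequency of 423i cm-1. I want to know which bond moves in that mode. C3-O5 makes up 89% of the stretching of the three forming and breaking bonds in the imaginary mode.

I take the breaking bond. My baseline is C3-O5 at 1.41 Å at the reactant end of the path. Then comes C3-O5 at 2.01 Å at the transition state. The forecast of 2.05 Å for C3-O5 came out 0.04 Å too long, which counts as a hit.

Oxygen's new partner is next. The computed geometry has O5-C8 at 1.47 Å. The forecast of 1.95 Å for O5-C8 came out 0.48 Å too long. For scale, the new bond ends up with O5-C8 at 1.37 Å at the product end of the path. O5-C8 at the transition state, 1.47 Å, is shorter than C3-O5, 2.01 Å.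

The ring closure remains. Its bond shows C3-C9 at 2.45 Å at the transition state, then C3-C9 at 1.47 Å at the product end of the path.

How far has each bond come? The bond orders are of Wiberg's kind, in the IAO basis and the charges are IAO charges, at B3LYP-D3(BJ)/def2-SVP. I look at charge on the alkyne carbon that receives the ring bond. I compare C9 with a charge of -0.03 e at the reactant end of the path with C9 with a charge of -0.31 e at the transition state. I do the same for oxygen and compare O5 with a charge of -0.54 e at the reactant end of the path with O5 with a charge of -0.44 e at the transition state.

Now the bond orders. The computed structure carries O5-C8 with a bond order of 0.83, C3-O5 with a bond order of 0.36 and C3-C9 with a bond order of 0.28. I go through the progress one bond at a time. O5-C8 has covered 79% of the way to its product bond order. C3-O5 has covered 63% of the way to its product bond order. C3-C9 has covered 28% of the way to its product bond order. Along the path C3-O5 changes before C3-C9. The three forming and breaking bonds have made 57% of their change in bond order on average at the transition state. The blind forecast that the transition state would be late does not hold: the saddle point is central.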